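Two bonds are at issue in `COc1cccc(CC[S@@H+:5][SiH2-:4])c1>>COc1cccc(CC[S:5][SiH3:4])c1`: Si4-H5 forms and S5-H5 breaks. H5 is bonded to S5 on the left and to Si4 on the right. Si4 holds two hydrogens in the reactant and three in the product, the former H5 being the third of them.

What else differs between the two sides? The formal charges do: S5 bears a plus and Si4 a minus on the left, and both atoms are neutral on the right. Si4 and S5 are joined on both sides as drawn. S5 also keeps its two-carbon chain, which leads to a benzene ring with a methoxy group in the meta position. That part of the molecule is drawn alike on both sides.

What kind of step is this?

As drawn, from left to right, this step is a shift of a hydrogen from sulfur to silicon in the Lewis adduct of a silylene with a single thiol molecule, the second half of the insertion into the S-H bond, computed in the gas phase.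

Where do the structures come from? The saddle point and the minima on both sides were optimised at B3LYP-D3(BJ)/def2-SVP in gas phase, and each further level is a single point on those geometries. Three questions stay open. How far does the barrier shift on leaving the geometry's own level? How high is the barrier at each level? What does the reaction energy read at each?

Here the level is B3LYP-D3(BJ)/def2-SVP in the gas phase, energies are told in electronic energy and a barrier is measured from the reactant at its lowest located minimum, save where something else is named.

Start with the shifts, and with a change of functional alone, the basis set staying as it is. From B3LYP-D3(BJ)/def2-SVP to PBE0-D3(BJ)/def2-SVP//B3LYP-D3(BJ)/def2-SVP the barrier, counted from the reactant at its lowest located minimum, moves by 0.1 kcal/mol: the two values count as about the same; both barriers are in electronic energy in the gas phase.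

The next level keeps that new functional and changes the basis set. From B3LYP-D3(BJ)/def2-SVP to PBE0-D3(BJ)/def2-TZVP//B3LYP-D3(BJ)/def2-SVP the barrier, counted from the reactant at its lowest located minimum, rises by 1.5 kcal/mol; both barriers are in electronic energy in the gas phase.

The remaining level has another functional again, on the basis set of the level just named. From B3LYP-D3(BJ)/def2-SVP to ωB97X-D/def2-TZVP//B3LYP-D3(BJ)/def2-SVP the barrier, counted from the reactant at its lowest located minimum, rises by 3.5 kcal/mol; both barriers are in electronic energy in the gas phase.

With the shifts settled, how high is the barrier itself, in the same order of levels? Level after level on the same structures (the saddle point and the minima on both sides, from B3LYP-D3(BJ)/def2-SVP), the barrier in electronic energy above the reactant at its lowest located minimum in the gas phase reads 16.1 kcal/mol at B3LYP-D3(BJ)/def2-SVP, 16.0 kcal/mol at PBE0-D3(BJ)/def2-SVP, 17.6 kcal/mol at PBE0-D3(BJ)/def2-TZVP and 19.6 kcal/mol at ωB97X-D/def2-TZVP.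

The far end of the path is still open: where does the product lie against the reactant at these four levels? The calculation finds a -43.9 kcal/mol reaction energy at B3LYP-D3(BJ)/def2-SVP in the gas phase, in electronic energy, between the reactant and the product, each at its lowest located minimum. Next comes a -44.6 kcal/mol reaction energy at PBE0-D3(BJ)/def2-SVP//B3LYP-D3(BJ)/def2-SVP in the gas phase, in electronic energy, between the reactant and the product, each at its lowest located minimum. Then stands a -44.1 kcal/mol reaction energy at PBE0-D3(BJ)/def2-TZVP//B3LYP-D3(BJ)/def2-SVP in the gas phase, in electronic energy, between the reactant and the product, each at its lowest located minimum. The fourth entry is a -46.5 kcal/mol reaction energy at ωB97X-D/def2-TZVP//B3LYP-D3(BJ)/def2-SVP in the gas phase, in electronic energy, between the reactant and the product, each at its lowest located minimum.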